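`COC[C:5]1=[CH:7][CH:2]=[CH:9][C@:6]1(C)[CH:4]=O`

We have to make C4-C9 and break C4-C6 in `COC[C:5]1=[CH:7][CH:2]=[CH:9][C@:6]1(C)[CH:4]=O>>COC[C:5]1=[C:6](C)[C@@H:9]([CH:4]=O)[CH:2]=[CH:7]1`. As drawn, from left to right, this step is a [1,5]-sigmatropic shift of an acyl group around a cyclopentadiene ring.

Let us read the drawing slowly. The reactant has a five-membered ring of carbons. C6 is the saturated ring carbon, and it carries the methyl group and the formyl group whose carbon is C4. C5 carries the methoxymethyl group. C9 is the ring neighbour of C6 and holds one hydrogen. In the product, C4 is bonded to C9, and C9 is the saturated ring carbon. The double bonds of the ring shift as well: C6-C5 rises to a double bond, C2-C7 rises to a double bond, C9-C2 drops to a single bond, and C7-C5 drops to a single bond. The methyl group stays on C6, and the methoxymethyl group stays on C5.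

The saddle point and the minima on both sides are optimised at B3LYP-D3(BJ)/def2-SVP, and every other level on our board is a single point on those geometries. How high is the barrier at the level of the geometry? What becomes of that number at the other levels? For the energies we write up here, the level is B3LYP-D3(BJ)/def2-SVP in the gas phase, the energies are given in electronic energy and a barrier is counted from the reactant at its lowest located minimum, unless something else is named.

We take the shifts in the order of the names, and the first of them concerns the dispersion term. At B3LYP-D3(BJ)/def2-SVP, in electronic energy, the D3(BJ) dispersion term moves the barrier, counted from the reactant at its lowest located minimum, by 0.8 kcal/mol: the two values count as about the same. Then comes the other name on the board. From B3LYP-D3(BJ)/def2-SVP to M06-2X/6-311+G(d,p)//B3LYP-D3(BJ)/def2-SVP the barrier, counted from the reactant at its lowest located minimum, moves by 0.5 kcal/mol: the two values count as about the same; both barriers are in electronic energy in the gas phase.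

Now we write up the barriers themselves, in that same order. Keeping the structures of the saddle point and of the minima on both sides as B3LYP-D3(BJ)/def2-SVP gave them, the barrier in electronic energy above the reactant at its lowest located minimum in the gas phase is 14.7 kcal/mol at B3LYP-D3(BJ)/def2-SVP, 13.9 kcal/mol at B3LYP/def2-SVP and 14.2 kcal/mol at M06-2X/6-311+G(d,p).

What about the two ends of the step? We start with a reaction energy that comes to 0.2 kcal/mol between the reactant and the product, each at its lowest located minimum, in electronic energy at B3LYP-D3(BJ)/def2-SVP in the gas phase. Beside it we write a reaction energy that comes to -1.3 kcal/mol between the reactant and the product, each at its lowest located minimum, in electronic energy at B3LYP/def2-SVP//B3LYP-D3(BJ)/def2-SVP in the gas phase. The final entry on the board is a reaction energy that comes to -0.1 kcal/mol between the reactant and the product, each at its lowest located minimum, in electronic energy at M06-2X/6-311+G(d,p)//B3LYP-D3(BJ)/def2-SVP in the gas phase.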